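The question is how high the barrier of the step `[Cl:3][c:2]1cc(-n2nc(C)c(c2C)Oc2ncc(C(NC(C)(C)C)=O)cc2)ccc1C#N.c1(F)cc[c:4](cc1)[O-:9]>>c1c[c:4](ccc1F)[O:9][c:2]1c(ccc(c1)-n1c(c(c(n1)C)Oc1ccc(cn1)C(NC(C)(C)C)=O)C)C#N.[Cl-:3]` stands, and how long C2-O9 and C2-Cl3 are at the transition state.

The forecaster could see the structures, the bonds that change, the level and the medium; it could see no number of the calculation. As drawn, the step is an attack by an anionic nucleophile on an aromatic carbon that carries a halogen. In the drawn reactants C2 is a ring carbon that bears Cl3, and O9 is the charged oxygen of the 4-fluorophenoxide, bonded to C4. In the product O9 is bonded to both C2 and C4, and Cl3 stands apart as chloride. The bond C2-O9 forms and C2-Cl3 breaks.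

The forecaster reasoned that the cyano group ortho to C2 would take up negative charge as the ring is attacked. It thought that the pyrazolyl substituent meta to C2 would add only an inductive pull. The forecaster judged the phenoxide a delocalised and fairly weak nucleophile. In the gas phase the two partners should be strongly bound by ion-dipole attraction before the attack. The forecaster reasoned that part of this binding had to be given up at the transition state. The forecaster thought that the cyano group and the large polarisable substrate would stabilise the transition state. These terms should set the barrier. At the transition state the carbon-oxygen bond should be substantially formed but long. The forecaster reasoned that the loss of chloride would accompany the addition of oxygen in a fairly synchronous geometry. The forecaster expected C2-Cl3 to be stretched moderately beyond its length in the reactant.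

Coordinates and energies were computed with OrbMol v2 (a neural network potential). The measure is gas-phase electronic energy, from the complex of both partners. For the height of the step the calculation shows a barrier of 22.9 kcal/mol. The blind forecast of 19.0 kcal/mol for the barrier proved 3.9 kcal/mol too low. The step as drawn has a reaction energy that comes to -14.0 kcal/mol from start to end of the path, where the products stay together as one complex. One arrangement and conformer of the partners was followed, and a lower one is not ruled out.

Next comes the geometry. The bond that forms shows C2-O9 of length 1.36 Å at the end of the path and a C2-O9 distance of 1.78 Å at the saddle. The guess of 1.80 Å for C2-O9 turned out 0.02 Å too long. GFN2-xTB yielded the Wiberg bond orders and the charges. The saddle point shows a C2-O9 bond order of 0.48 at the transition state and a C4-O9 bond order of 1.19. On the charges, the substrate has taken up electron density at the transition state, and the 4-fluorophenoxide has given up electron density at the saddle point. The saddle point gives the bond that breaks a C2-Cl3 bond order of 0.91 at the transition state. The same bond shows C2-Cl3 measuring 1.73 Å at the reactant end and a C2-Cl3 distance of 1.79 Å at the transition state. The forecast of 2.05 Å for C2-Cl3 was 0.26 Å too long. The transition state is less synchronous than the forecaster expected, with the loss of chloride lagging behind the addition of oxygen. The potential approximates ωB97M-V in def2-TZVPD. A fit to DFT on like steps lowered the energy of the saddle point by three tenths of a kcal/mol.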